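In `COC(=O)[N:1]=[N+:3]=[N-:4].CO[CH:8]=[CH2:9]>>COC(=O)[N:1]1[N:3]=[N:4][CH2:9][C@H:8]1OC`, the bonds that have to be made are N1-C8 and N4-C9, and no bond is drawn as breaking outright: N1-N3 drops to a single bond and C8-C9 drops to a single bond. As drawn, from left to right, this step is a 1,3-dipolar cycloaddition of an azide to an alkene. Partner A is `COC(=O)[N:1]=[N+:3]=[N-:4]`, which bears N1, N3 and N4, and partner B is `[CH2:9]=[CH:8]OC`, which bears C8 and C9. In partner A, N3 stands between N1 and N4, and N1 bears the methoxycarbonyl group. In partner B, C8 bears the methoxy group and C9 is a methylene end. The product carries a ring of five atoms. Do both new bonds form in one event, or does an intermediate lie on the way? Along the path the bonds change in one stage. What separates the reacting atoms at the saddle point? The optimised structure has N1-C8 at 2.35 Å and N4-C9 at 2.02 Å at the transition state. Set against these stand an N1-C8 distance of 1.47 Å at the product end of the path and an N4-C9 distance of 1.47 Å. For a measure of progress, charges are IAO charges and bond orders are Wiberg bond orders in the IAO basis, at B3LYP-D3(BJ)/def2-SVP. Which of the two new bonds has come further? The saddle point has N4-C9 with a bond order of 0.44 at the transition state and N1-C8 with a bond order of 0.21, and the old framework has N1-N3 with a bond order of 1.31 and C8-C9 with a bond order of 1.44. N4-C9 has made 44% of its change in bond order, and N1-C8 has made 22% of its change in bond order. Along the path N4-C9 changes before N1-C8. Where does this point lie between the two ends? The saddle point is early: the two forming bonds have made 33% of their change in bond order on average at the transition state. Which partner gives electrons on the way there? Partner B has given up 0.26 e of charge at the transition state, and partner A has taken up 0.26 e of charge at the transition state. Among the frontier orbitals, the gap from the HOMO of partner B to the LUMO of partner A at B3LYP-D3(BJ)/def2-SVP, 4.6 eV, is smaller than the gap from the HOMO of partner A to the LUMO of partner B at B3LYP-D3(BJ)/def2-SVP, 8.9 eV. How high is the climb? For the energies, here the level is ωB97M-V/def2-TZVP//B3LYP-D3(BJ)/def2-SVP in the gas phase, energies are told in electronic energy and a barrier is measured from the separated molecules, save where something else is named. The calculation arrives at a barrier of 17.7 kcal/mol at ωB97M-V/def2-TZVP//B3LYP-D3(BJ)/def2-SVP in the gas phase, in electronic energy, above the separated molecules. What does it cost to bend each partner into shape? The electronic distortion energy of partner B at B3LYP-D3(BJ)/def2-SVP in the gas phase, 8.8 kcal/mol, is smaller than that of partner A, 26.1 kcal/mol. Where does the step end? Its computed end is a -31.1 kcal/mol reaction energy at ωB97M-V/def2-TZVP//B3LYP-D3(BJ)/def2-SVP in the gas phase, in electronic energy, between the separate, relaxed molecules of the two sides.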